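Reading the groups off the drawing: `c12c(cc(F)cc2)[C@@H](NC(N(c2c(ccc[c:7]2)OC)C[CH:4]=[CH2:5])=O)CC(C)(C)O1>>c1[c:7]2[C@@H:4](CN(c2c(OC)cc1)C(=O)N[C@@H]1c2c(OC(C1)(C)C)ccc(F)c2)[CH2:5]`. On the left, C7 is the radical carbon of the aryl ring and bears no hydrogen. One ring neighbour of C7 carries the nitrogen, and the next ring carbon beyond that carries the methoxy group. The nitrogen holds two further groups. One is the allyl group, a methylene bonded to C4, with C5 as the terminal methylene of the alkene. The other is a carbonyl group bonded to a second nitrogen, which sits on the fluorinated bicyclic ring system.

Bond changes as drawn: C4-C7 forms and nothing breaks. C5-C4 drops to a single bond. The new ring runs through C7, the nitrogen-bearing ring carbon, the nitrogen, the methylene and C4. On the right, the radical sits on C5, a methylene outside that ring. The drawing shows a five-membered ring closure by an aryl radical on an allyl group.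

Open questions: how far apart are C4 and C7 at the saddle point, and how much has the alkene bond stretched there? The transition state has C4-C7 at 2.35 Å at the transition state, and the product has C4-C7 of length 1.52 Å at the path's end. The alkene bond shows a C5-C4 distance of 1.32 Å in the path's first minimum, then C5-C4 measuring 1.34 Å in the transition structure, then C5-C4 measuring 1.49 Å at the end of the path.

Next, how high is the climb, and where does the step finish? OrbMol v2 (a neural network potential) supplied the energies and structures. One note on the energies: numbers mean gas-phase free energy (low modes after Grimme, 298 K, 1 atm), measured from the minimum at the start of the path. The computation returns a barrier that comes to 5.1 kcal/mol. Closing the ring comes with a reaction energy of -32.3 kcal/mol from start to end of the path. The path was followed from a single initial conformer. The potential was fitted to ωB97M-V in def2-TZVPD.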